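`Cl/[CH:9]=[CH:7]/[CH:6]=[CH2:2].CNC(=O)[CH:8]=[CH2:5]`

Six atoms carry all the bond changes, and going round they are C2, C6, C7, C9, C5, C8. At the saddle point these reacting atoms form a ring of six; its shape is endo, with the diene s-cis. Four of the atoms come from the diene `Cl/[CH:9]=[CH:7]/[CH:6]=[CH2:2]`, where chlorine stands on C9 and C2 is the methylene end. The other two come from the alkene `CNC(=O)[CH:8]=[CH2:5]`, where C8 bears the methylamide group and C5 is the methylene end.

Reading the drawn structures: C2-C8 forms and C9-C5 forms. C6-C7 rises to a double bond. C2-C6 drops to a single bond, C7-C9 drops to a single bond, and C8-C5 drops to a single bond. The product is `CNC(=O)[C@H:8]1[CH2:2][CH:6]=[CH:7][C@@H:9](Cl)[CH2:5]1`, a cyclohexene with the amide group on C8 and chlorine on C9.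

Note to self on how the numbers were made. The saddle point and the minima on both sides were optimised at B3LYP-D3(BJ)/def2-SVP, and the other levels are single points on those structures. What I want to keep from this: how high is the barrier of this step at each level? How does the reaction energy come out at each? By how much does each level differ from the geometry's own?

Convention before any energy: energies are given in electronic energy at B3LYP-D3(BJ)/def2-SVP in the gas phase, unless something else is named, and a barrier is counted from the separated molecules.

Barriers, starting at home, where the calculation finds an 11.5 kcal/mol barrier in electronic energy above the separated molecules at B3LYP-D3(BJ)/def2-SVP in the gas phase. The second entry is a 22.1 kcal/mol barrier in electronic energy above the separated molecules at B3LYP/6-31G(d)//B3LYP-D3(BJ)/def2-SVP in the gas phase. The third entry is a 15.8 kcal/mol barrier in electronic energy above the separated molecules at B3LYP-D3(BJ)/def2-TZVP//B3LYP-D3(BJ)/def2-SVP in the gas phase. Next in my list is a 15.3 kcal/mol barrier in electronic energy above the separated molecules at M06-2X/6-311+G(d,p)//B3LYP-D3(BJ)/def2-SVP in the gas phase. Then comes an 18.1 kcal/mol barrier in electronic energy above the separated molecules at ωB97M-V/def2-TZVP//B3LYP-D3(BJ)/def2-SVP in the gas phase. The final entry is an 18.1 kcal/mol barrier in electronic energy above the separated molecules at ωB97X-D/6-311+G(d,p)//B3LYP-D3(BJ)/def2-SVP in the gas phase.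

Reaction energies, same order of levels. The home value is a -47.5 kcal/mol reaction energy in electronic energy between the separate, relaxed molecules of the two sides at B3LYP-D3(BJ)/def2-SVP in the gas phase. After it stands a -36.1 kcal/mol reaction energy in electronic energy between the separate, relaxed molecules of the two sides at B3LYP/6-31G(d)//B3LYP-D3(BJ)/def2-SVP in the gas phase. The third is a -39.0 kcal/mol reaction energy in electronic energy between the separate, relaxed molecules of the two sides at B3LYP-D3(BJ)/def2-TZVP//B3LYP-D3(BJ)/def2-SVP in the gas phase. The fourth is a -48.5 kcal/mol reaction energy in electronic energy between the separate, relaxed molecules of the two sides at M06-2X/6-311+G(d,p)//B3LYP-D3(BJ)/def2-SVP in the gas phase. The remaining two are a -47.2 kcal/mol reaction energy in electronic energy between the separate, relaxed molecules of the two sides at ωB97M-V/def2-TZVP//B3LYP-D3(BJ)/def2-SVP in the gas phase and a -48.9 kcal/mol reaction energy in electronic energy between the separate, relaxed molecules of the two sides at ωB97X-D/6-311+G(d,p)//B3LYP-D3(BJ)/def2-SVP in the gas phase.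

Now the shifts of the barrier, again in that order. Set against B3LYP-D3(BJ)/def2-SVP, B3LYP/6-31G(d)//B3LYP-D3(BJ)/def2-SVP raises the barrier, counted from the separated molecules, by 10.7 kcal/mol, both in electronic energy in the gas phase. Set against B3LYP-D3(BJ)/def2-SVP, B3LYP-D3(BJ)/def2-TZVP//B3LYP-D3(BJ)/def2-SVP raises the barrier, counted from the separated molecules, by 4.3 kcal/mol, both in electronic energy in the gas phase. Set against B3LYP-D3(BJ)/def2-SVP, M06-2X/6-311+G(d,p)//B3LYP-D3(BJ)/def2-SVP raises the barrier, counted from the separated molecules, by 3.8 kcal/mol, both in electronic energy in the gas phase. Set against B3LYP-D3(BJ)/def2-SVP, ωB97M-V/def2-TZVP//B3LYP-D3(BJ)/def2-SVP raises the barrier, counted from the separated molecules, by 6.6 kcal/mol, both in electronic energy in the gas phase. Set against B3LYP-D3(BJ)/def2-SVP, ωB97X-D/6-311+G(d,p)//B3LYP-D3(BJ)/def2-SVP raises the barrier, counted from the separated molecules, by 6.6 kcal/mol, both in electronic energy in the gas phase.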